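`C=C/[CH:6]=[N+:3](/C)[O-:7].CO/[CH:9]=[CH:1]/C`

The ring in which the bonds change has five atoms, C6, N3 and O7 from one molecule and C9 and C1 from the other, in the reaction `C=C/[CH:6]=[N+:3](/C)[O-:7].CO/[CH:9]=[CH:1]/C>>C=C[C@@H:6]1[N:3](C)[O:7][C@@H:1](C)[C@@H:9]1OC`. C6 carries a vinyl group, N3 a methyl group, C9 a methoxy group and C1 a methyl group. C6-C9 and O7-C1 are the new bonds, and they close the ring. C6-N3 drops to a single bond. C9-C1 drops to a single bond. N3 has a formal positive charge and O7 a formal negative charge on the left; on the right, both charges are gone. The transition state is endo, with methyl as the reference group on the alkene.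

As drawn, from left to right, this step is a 1,3-dipolar cycloaddition of a nitrone to an alkene.

How high is the pass between these two ends of the path, and counted from where? What follows is electronic energy at ωB97M-V/def2-TZVP on geometries from B3LYP-D3(BJ)/def2-SVP in the gas phase, with each barrier counted from the separated molecules, wherever nothing else is named. This step has a 24.7 kcal/mol barrier at ωB97M-V/def2-TZVP//B3LYP-D3(BJ)/def2-SVP in the gas phase, in electronic energy, above the separated molecules.

Is that the one height of this saddle point? The structures can stay exactly as they are while the method that supplies the energy changes. One set of structures, the saddle point and the minima on both sides as optimised at B3LYP-D3(BJ)/def2-SVP, gives a barrier in electronic energy above the separated molecules in the gas phase of 19.5 kcal/mol at B3LYP-D3(BJ)/def2-SVP, 25.7 kcal/mol at B3LYP-D3(BJ)/def2-TZVP, 25.9 kcal/mol at M06-2X/def2-TZVP, 18.7 kcal/mol at PBE0-D3(BJ)/def2-SVP and 24.7 kcal/mol at ωB97M-V/def2-TZVP.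

What separates each of these values from the one at the level that produced the structures? One comparison keeps the functional and changes the basis set. With B3LYP-D3(BJ)/def2-SVP as the reference, B3LYP-D3(BJ)/def2-TZVP//B3LYP-D3(BJ)/def2-SVP gives a barrier, counted from the separated molecules, that is 6.2 kcal/mol higher, in electronic energy in the gas phase. A second comparison takes another functional on that same basis set. With B3LYP-D3(BJ)/def2-SVP as the reference, M06-2X/def2-TZVP//B3LYP-D3(BJ)/def2-SVP gives a barrier, counted from the separated molecules, that is 6.4 kcal/mol higher, in electronic energy in the gas phase. A third takes another functional on the basis set of the structures themselves. With B3LYP-D3(BJ)/def2-SVP as the reference, PBE0-D3(BJ)/def2-SVP//B3LYP-D3(BJ)/def2-SVP moves the barrier, counted from the separated molecules, by no more than 0.8 kcal/mol, in electronic energy in the gas phase: the two values count as about the same.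

Where does the step lead once the pass is crossed? The ring closes to the product `C=C[C@H]1[C@@H](OC)[C@H](C)ON1C`, which keeps the vinyl group and the methoxy group on neighbouring ring carbons.

The path has a -5.9 kcal/mol reaction energy at B3LYP-D3(BJ)/def2-SVP in the gas phase, in electronic energy, between the minima at the two ends of the path.

The path shows a -14.4 kcal/mol reaction energy at ωB97M-V/def2-TZVP//B3LYP-D3(BJ)/def2-SVP in the gas phase, in electronic energy, between the minima at the two ends of the path.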